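`CCC(C)(C)[C:9]#[CH:1].C[BH:5]C`

The terminal alkyne carbon C1 bears one hydrogen, while its triple-bond partner C9 bears a quaternary carbon carrying two methyl groups and an ethyl group. The boron atom B5 carries two methyl groups and the hydrogen H5. The step as drawn is `CCC(C)(C)[C:9]#[CH:1].C[BH:5]C>>CCC(C)(C)/[CH:9]=[CH:1]/[B:5](C)C`. As drawn, from left to right, this step is a hydroboration of an alkyne by a free monomeric borane, boron and hydrogen adding to one side over four centres. Reading the two sides against each other, C1-B5 forms, C9-H5 forms and B5-H5 breaks, so boron ends on the terminal carbon and the former H5 on C9, and C1 and C9 remain joined by a double bond as drawn.

What might be anticipated from these structures alone? The forecaster reasoned that a monomeric borane with an empty orbital on B5 should keep the cost of the addition down. The two methyl groups on B5 should make it somewhat less reactive than the parent hydride, and the tertiary alkyl group on C9 should add a small further cost. The forecaster expected B5 to engage the pi bond first, so that C1-B5 would change before C9-H5. B5-H5 would break and C9-H5 would form in the later part of the path. The forecaster reasoned that a strongly exothermic addition should pass through an early transition state. The path was expected to run in a single stage, as one continuous descent from the transition state to the product.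

The path itself comes next. The level is B3LYP-D3(BJ)/def2-SVP in the gas phase and the energies are given in electronic energy, unless something else is named; a barrier is counted from the complex of the two partners. By bond order is meant the Wiberg bond order in the IAO basis, by charge the IAO charge. Look at B5, C1 and H5 at a point on the climb. At 25% of the stretch of the path in which the bonds change the electronic energy at B3LYP-D3(BJ)/def2-SVP in the gas phase is 3.7 kcal/mol above the complex of the two partners, with C1-B5 at 1.82 Å (bond order 0.49), C9-H5 at 2.00 Å (0.07), B5-H5 at 1.23 Å (0.83).

Where does the transition state lie? The transition state comes at 28% of the stretch of the path in which the bonds change. The blind forecast that the transition state would be early holds: the three forming and breaking bonds have made 26% of their change in bond order at the transition state, on average: by that measure (under 40% early, over 60% late) it is early; where it lies on the way, in per cent of the stretch, is another measure.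

How high is the climb? The calculation gives a 4.1 kcal/mol barrier in electronic energy above the complex of the two partners at ωB97M-V/def2-TZVP//B3LYP-D3(BJ)/def2-SVP in the gas phase. Beside it stands a 3.7 kcal/mol barrier in electronic energy above the complex of the two partners at B3LYP-D3(BJ)/def2-SVP in the gas phase. The blind forecast of 8.0 kcal/mol for the barrier in electronic energy above the complex of the two partners at B3LYP-D3(BJ)/def2-SVP in the gas phase was 4.3 kcal/mol too high.

Do the bonds change together or one after the other? The blind forecast that C1-B5 would change before C9-H5 along the path has the numbers leaning in its favour: they put C1-B5 ahead, though not by enough on every measure for a firm call. At the transition state, C1-B5 is further along than C9-H5, and at the transition state, B5-H5 is less advanced than C1-B5. C1-B5 is half changed at 29% of the stretch of the path in which the bonds change, B5-H5 is half changed at 39% of that stretch and C9-H5 is half changed at 41% of that stretch.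

On the shape of the energy profile, the blind forecast that the path would run in one stage holds: the path has a single stage. Next look at H5, between C9 and B5. At 76% of the stretch of the path in which the bonds change the electronic energy at B3LYP-D3(BJ)/def2-SVP in the gas phase is 25.9 kcal/mol below the complex of the two partners, with C1-B5 at 1.58 Å (bond order 0.96), C9-H5 at 1.11 Å (0.87), B5-H5 at 1.98 Å (0.06). At 76% of that stretch the path is not yet at its end: the energy there lies 22.6 kcal/mol above the minimum at the product end of the path. The step has a reaction energy of -48.5 kcal/mol in electronic energy between the minima at the two ends of the path at B3LYP-D3(BJ)/def2-SVP in the gas phase.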